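Bonds to make and break in `C[C:9]1(/[C:3](=[CH:5]/N)[NH2:4])CC1N>>C[C:9]1([CH:5](N)[C-:3]=[NH2+:4])CC1N`: C9-C5 is the one to make, C9-C3 the one to break. In this step, as in every member of its class, a carbon-carbon bond forms, a carbon-carbon bond breaks, a carbon-nitrogen single bond becomes a double bond and a carbon-carbon double bond becomes a single bond; the members are steps that start from one molecule, all from a public data set and recomputed here. In the steps of one class the same bonds change and the same ones share an atom; the members have at most 10 non-hydrogen atoms.

Now the drawing, atom by atom. The reactant is a cyclopropane with three substituents to keep straight. C9 is a ring carbon with no hydrogen: beyond its two ring bonds it carries a methyl group and C3. Next to C9 in the ring sits a methylene carbon, and the third ring carbon bears an amino group and a hydrogen. C3, the alkene carbon attached to C9, has no hydrogen either; it carries N4 as an amino group with two hydrogens and is double-bonded to C5. C5, the far alkene carbon, carries one hydrogen and a second amino group. Note for later: C9-C3 and C9-C5 share C9, and C3 and C5 are neighbours, which puts both ends of the change on one carbon-carbon link.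

In the product C9-C5 is the new bond, C3-C5 has dropped to a single bond and C3-N4 has risen to a double bond. C5 now bears C9, C3, its amino group and its hydrogen. C3 has two neighbours, C5 and N4, and a formal negative charge. N4 bears two hydrogens and a formal positive charge.

In this class one molecule passes through the saddle point; level, geometries and harmonic frequencies: B3LYP-D3(BJ)/def2-SVP; an ideal gas, 298.15 K, 1 atm; barriers count from the minimum at the reactant end of the path. To reach a free energy of activation the electronic barrier is corrected for zero-point energy, for thermal enthalpy and, through minus the temperature times its change, for entropy. In electronic energy the barrier is 66.9 kcal/mol, in free energy 66.1 kcal/mol: this step's correction comes to -0.8 kcal/mol. 110 steps of the class are counted: their median correction is -1.6 kcal/mol, and four of five run from -2.5 kcal/mol to -0.8 kcal/mol; this step's correction lies at the upper end of that range. With only the electronic barrier of a further step in hand: take off 1.6 kcal/mol, keep 0.9 kcal/mol as margin; at least four of five counted steps lay inside. Applied here the rule yields 65.3 kcal/mol, the calculation 66.1 kcal/mol; that leaves 0.8 kcal/mol, which is inside the margin.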